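`CS[c:9]1o[cH:7][cH:3][cH:5]1.C[N:2]=[O:1]>>CS[C@:9]12O[C@H:7]([CH:3]=[CH:5]1)[N:2](C)[O:1]2`

`CC[c:9]1o[cH:7][cH:3][cH:5]1.C[N:2]=[O:1]>>CC[C@:9]12O[C@H:7]([CH:3]=[CH:5]1)[N:2](C)[O:1]2`

One class holds both reactions shown: taken from left to right as drawn, either one is a hetero-Diels-Alder reaction of a diene with a heterodienophile.

Both the methylthio member and the ethyl member have nitrosomethane on the left-hand side, with N2 bearing a methyl group and double-bonded to O1, beside a substituted furan whose five-membered ring runs through C9, the ring oxygen, C7, C3 and C5. In the furan as drawn, C7-C3 and C5-C9 are double bonds. The right-hand side of each reaction is one bicyclic molecule: a six-membered ring of C9, O1, N2, C7, C3 and C5, with the furan oxygen now bridging C9 and C7. The new bonds are C7-N2 and C9-O1, and no bond is lost outright. C7-C3, C5-C9 and N2-O1 each drops to a single bond, and C3-C5 rises to a double bond. The one group that differs is the substituent on C9: a methylthio group, attached through sulfur, in the methylthio member, and an ethyl group, attached through its methylene carbon, in the ethyl member. On both sides this group stands directly on C9, an atom that gains the C9-O1 bond. The ring oxygen separates C9 from C7, the carbon of the C7-N2 bond.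

At neither level is a structure relaxed again: reactants and products stand as optimised at B3LYP-D3(BJ)/def2-SVP; both reaction energies are defined alike: the difference between the separate, relaxed molecules of the two sides, with the left-hand side subtracted; only the level changes; the reaction energies stay electronic and in the gas phase; a difference of 1.0 kcal/mol or less is too close to call; above that, the lower reaction energy is the more negative or less positive one.

For the reaction energy at M06-2X/def2-TZVP the calculation returns -5.0 kcal/mol for the methylthio member and -8.5 kcal/mol for the ethyl member: the ethyl member is lower in reaction energy by 3.5 kcal/mol.

The methylthio member's reaction energy at ωB97M-V/def2-TZVP amounts to -6.0 kcal/mol, the ethyl member's to -9.5 kcal/mol: the ethyl member is lower in reaction energy by 3.5 kcal/mol.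

Subtracting the methylthio member's reaction energy from the ethyl member's gives the energy of a formal exchange: the ethyl member's reaction forwards, the methylthio member's backwards.

Between M06-2X/def2-TZVP and ωB97M-V/def2-TZVP the shifts in reaction energy are -1.0 kcal/mol for the methylthio member, -1.0 kcal/mol for the ethyl member; the difference is -3.5 kcal/mol both times: unchanged to the tenth.

From 530 reactions of this class 527 pairs were formed and counted: the median sizes are 0.7 kcal/mol for the shift of a reaction energy and 0.2 kcal/mol for the change of a difference; in eight pairs out of ten the change stays at 0.5 kcal/mol or less; ranking is possible at M06-2X/def2-TZVP for 373 pairs: at ωB97M-V/def2-TZVP the ranking comes out the same in 354, opposite in none, too close to call in 19; this pair is part of that count.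

In the case of one more pair from this class, take the difference at ωB97M-V/def2-TZVP to be its value at M06-2X/def2-TZVP: within 0.5 kcal/mol of that value eight times out of ten; the lower member stays the lower in 354 of 373 pairs that can be ranked; single reaction energies are shifted at least twice as much, 0.7 kcal/mol against 0.2 kcal/mol in the median; the counts compare one setting with the other and give no verdict on either level.

The rule holds exactly here: the difference is the same to the tenth at both settings; the ethyl member stays the lower member, at M06-2X/def2-TZVP and at ωB97M-V/def2-TZVP.

How often such an estimate holds was counted on some computed cases of the class; for further cases it may hold less often.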